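Start with what sits on the reacting atoms in this reaction: `[F:7][C:6][F:5].CC[C:8]#[C:3]N(C)C(C)=O>>CC[C:8]1=[C:3](N(C)C(C)=O)[C@:6]1([F:7])[F:5]`. The step drawn here, read from left to right, is an addition of a singlet carbene to an alkyne (a cyclopropene forms). What do you see on the left? The smaller molecule, `[F:7][C:6][F:5]`, is the carbene: C6 carries two fluorine atoms, F5 and F7, and has no third partner. The other molecule, `CC[C:8]#[C:3]N(C)C(C)=O`, is the alkyne, and its triple bond joins C8 and C3. What is attached to those two carbons? C8 bears an ethyl group. C3 bears a nitrogen, and you will find a methyl group and an acetyl group on that nitrogen. Now the right side, `CC[C:8]1=[C:3](N(C)C(C)=O)[C:6]1([F:7])[F:5]`. You have one molecule here, and it holds a three-membered ring. Which bonds are new? There are two, C6-C8 and C6-C3, and C6 is the atom they share. Which bonds are gone? No pair of labelled atoms comes apart. C8-C3 is a triple bond on the left and a double bond on the right, and it forms the third side of the ring. What does C6 carry now? It has four partners: F5, F7, C8 and C3. One set of geometries, optimised at B3LYP-D3(BJ)/def2-SVP, serves both levels; reaction energies are differences between the separate, relaxed molecules of the two sides; the energies are electronic, in the gas phase. This step's reaction energy reads -60.0 kcal/mol at B3LYP/def2-SVP and -64.5 kcal/mol at B3LYP-D3(BJ)/def2-SVP, a shift of -4.5 kcal/mol. For this class (239 counted steps), shifts run from -7.8 kcal/mol to -3.3 kcal/mol in eight cases of ten, with a median of -4.7 kcal/mol; among those counted, this step lies inside that span. Given a further step of the class, its reaction energy at B3LYP/def2-SVP less 4.7 kcal/mol stands for the one at B3LYP-D3(BJ)/def2-SVP, usually to within 3.1 kcal/mol (how far that span reaches from its median); the margin tells how well the one level can stand in for the other in this class, not how accurate either is. Worked on this step, -60.0 kcal/mol less 4.7 kcal/mol makes -64.7 kcal/mol; the calculation at B3LYP-D3(BJ)/def2-SVP has -64.5 kcal/mol; the two values lie 0.2 kcal/mol apart, inside the margin.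

How often such an estimate holds was counted on some computed cases of the class; for further cases it may hold less often.

With the geometries unchanged, a better level, ωB97M-V/def2-TZVP, gives this step a reaction energy of -57.8 kcal/mol.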